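At the transition state of `O=[C:9]=[C:8](F)F.CC(=O)OC[C:5]#[C:4]C>>CC(=O)OC[C:5]1=[C:4](C)[C:8](F)(F)[C:9]1=O`, which of the two new ring bonds has come further? As drawn, from left to right, this step is a [2+2] cycloaddition of a ketene with an alkyne to a cyclobutenone. Partner A is `O=[C:9]=[C:8](F)F`, which bears C8 and C9, and partner B is `C[C:4]#[C:5]COC(C)=O`, which bears C4 and C5.

The drawn structures show what has to change. Two bonds form, C8-C4 and C9-C5. The product as drawn holds a four-membered ring of carbon atoms. C8-C9, drawn double in partner A, drops to a single bond, and C5-C4, drawn triple in partner B, drops to a double bond. The groups on the reacting atoms can be read off as well. C8 bears two fluorine atoms, and C9 bears the oxygen, which stays on the ring as a carbonyl group. On the other side, C4 bears a methyl group, and C5 bears a methylene group that carries the acetate ester. The two carbon atoms of each partner differ, and the drawing leaves several matters open. Do the two new bonds grow at one pace, or does one run ahead? Which partner gives electrons to the other? What does it cost to bend each partner into its shape at the saddle point?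

The geometry comes first. The optimised structure has lengths of 2.81 Å for C8-C4 and 1.93 Å for C9-C5 at the transition state. The same two bonds then reach C8-C4 at 1.52 Å at the product end of the path and C9-C5 at 1.49 Å. Following each bond along the path takes a second yardstick. By bond order is meant the Wiberg bond order in the IAO basis, by charge the IAO charge, at B3LYP-D3(BJ)/def2-SVP. In the calculation, C9-C5 has covered 34% of the way to its product bond order at the transition state, and C8-C4 has covered 8% of the way to its product bond order. Along the path C8-C4 lags behind C9-C5, and the path runs in two stages through a single transition state, with no minimum between them. The bonds inherited from the partners stand at a C8-C9 bond order of 1.49 at the transition state and a C5-C4 bond order of 2.39. As for the position of this point between reactants and product, the saddle point is early, and the two forming bonds have made 21% of their change in bond order on average at the transition state.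

Next comes the flow of electrons between the partners. Here partner B has given up 0.26 e of charge at the transition state, and partner A has taken up 0.26 e of charge at the transition state. In the frontier orbitals, the gap from the HOMO of partner A to the LUMO of partner B at B3LYP-D3(BJ)/def2-SVP, 6.8 eV, is larger than the gap from the HOMO of partner B to the LUMO of partner A at B3LYP-D3(BJ)/def2-SVP, 4.3 eV.

The cost of shaping the partners is a question of energy. The setting, unless another is named: electronic energy, ωB97M-V/def2-TZVP//B3LYP-D3(BJ)/def2-SVP, the gas phase, with a barrier measured from the separated molecules. For the bending of each partner, the electronic distortion energy of partner B at B3LYP-D3(BJ)/def2-SVP in the gas phase, 3.3 kcal/mol, is smaller than that of partner A, 15.0 kcal/mol. Set against that cost is an electronic interaction energy of -20.1 kcal/mol between the two distorted partners at the transition state at B3LYP-D3(BJ)/def2-SVP in the gas phase.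

How high, then, is the pass between the two sides? The path crosses a 3.1 kcal/mol barrier at ωB97M-V/def2-TZVP//B3LYP-D3(BJ)/def2-SVP in the gas phase, in electronic energy, above the separated molecules. And where does the step end? The step closes with a -76.5 kcal/mol reaction energy at ωB97M-V/def2-TZVP//B3LYP-D3(BJ)/def2-SVP in the gas phase, in electronic energy, between the separate, relaxed molecules of the two sides.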